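The groups at the reacting atoms can be read off the reaction as drawn: `[CH:1]#[N+:7][NH-:4].O=C(C(F)(F)F)[CH:5]=[CH2:3]>>O=C(C(F)(F)F)[C@H:5]1[NH:4][N:7]=[CH:1][CH2:3]1`. As drawn, from left to right, this step is a 1,3-dipolar cycloaddition of a nitrile imine to an alkene. The nitrile imine is a chain of three atoms, C1, N7 and N4. C1 carries one hydrogen and is joined to N7 by a triple bond; N7 bears a formal positive charge; N4 carries one hydrogen and a formal negative charge. The alkene has C3 as its methylene end, and its other carbon, C5, carries one hydrogen and a trifluoroacetyl group, which places a carbonyl group directly on a reacting atom. The product side holds one molecule, built on a ring of five atoms: C1, C3, C5, N4 and N7. Two bonds form, C1-C3 and N4-C5. The carbon end of the chain is joined to the methylene carbon, and the nitrogen end is joined to the carbon that bears the trifluoroacetyl group. No bond is drawn as breaking. C3-C5 drops to a single bond, and C1-N7 drops from a triple to a double bond. The formal charges on N7 and N4 are absent from the product as drawn. C5 is a stereocentre in the product, and the drawing gives one configuration of it. Both reaction energies are taken between the separate, relaxed molecules of the two sides, the reactant side's energy being taken off the product side's; the class is one in which two molecules become one; the level is B3LYP-D3(BJ)/def2-SVP in the gas phase, for geometries and harmonic frequencies too. The correction of this step is +6.1 kcal/mol: its reaction energy is -61.4 kcal/mol in electronic energy and -55.3 kcal/mol with zero-point energy. Every vibration keeps some energy even at absolute zero, its zero-point energy; two molecules end as one, so free motion has turned into further vibrations, and the product side holds more zero-point energy. Over all 22,029 computed steps in which two molecules become one, whatever their class, none larger than 28 non-hydrogen atoms, the middle one of the corrections is +4.5 kcal/mol; four in five stay between +3.4 kcal/mol and +5.6 kcal/mol; so a step of no known class is estimated by its electronic reaction energy plus 4.5 kcal/mol, with 1.1 kcal/mol as the margin. That count is mostly of cycloadditions, though, and a whole class of any kind can lie outside its margin. In this one class 324 steps are counted: median correction +5.7 kcal/mol, four fifths of them between +4.5 kcal/mol and +6.3 kcal/mol; this step lies inside that range. On a further step of the class the estimate of the reaction energy with zero-point energy is its electronic reaction energy plus 5.7 kcal/mol, give or take 1.2 kcal/mol, that range's farthest reach from its median; such a margin covers the correction alone and says nothing of how accurate either reaction energy is. Worked on this step, the rule by the count of molecules gives -56.9 kcal/mol; computed: -55.3 kcal/mol; 1.6 kcal/mol apart, outside the count's margin of 1.1 kcal/mol. With the class's median instead, -61.4 kcal/mol plus 5.7 kcal/mol makes -55.7 kcal/mol, 0.4 kcal/mol away from the computed -55.3 kcal/mol, inside the class's margin of 1.2 kcal/mol; the nearer estimate is the class's.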